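Question: for the cycloaddition `C[C:4]([CH:7]=[CH2:2])=[CH2:8].C1CC1[CH:1]=[O:5]>>C[C:4]1=[CH:7][CH2:2][O:5][C@H:1](C2CC2)[CH2:8]1`, how high is the barrier, and how far does the number depend on the level at which it is evaluated?

Two bonds have to be made. C8-C1 forms between the methylene end next to the methyl-bearing C4 and the aldehyde carbon. C2-O5 forms between the other methylene end of the diene and the aldehyde oxygen. Nothing is broken outright. C8-C4 drops to a single bond, and C7-C2 drops to a single bond as well. C1-O5 drops to a single bond. Between the two old double bonds of the diene, C4-C7 rises to a double bond.

The diene `[CH2:2]=[CH:7][C:4](=[CH2:8])C` supplies the four carbons C8, C4, C7 and C2. The aldehyde `[O:5]=[CH:1]C1CC1` supplies C1, which carries the cyclopropyl group, and O5. In the product `C[C:4]1=[CH:7][CH2:2][O:5][C@H:1](C2CC2)[CH2:8]1` the cyclopropyl ring is still attached to C1, and the methyl group still stands on C4. At the saddle point the reacting atoms form a ring of six atoms, and its shape is endo.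

The saddle point and the minima on both sides were optimised at B3LYP-D3(BJ)/def2-SVP in the gas phase; every other level named below is a single point on those structures. What does the climb cost at the geometry's own level, and what is released? As a convention, what follows is electronic energy at B3LYP-D3(BJ)/def2-SVP in the gas phase wherever nothing else is named, with each barrier counted from the separated molecules. The calculation finds a 23.2 kcal/mol barrier in electronic energy above the separated molecules at B3LYP-D3(BJ)/def2-SVP in the gas phase. The ring closure comes with a reaction energy of -24.7 kcal/mol in electronic energy between the separate, relaxed molecules of the two sides at B3LYP-D3(BJ)/def2-SVP in the gas phase.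

What do the same structures give at the level whose name lacks the dispersion term? Here the result is a 31.1 kcal/mol barrier in electronic energy above the separated molecules at B3LYP/def2-SVP//B3LYP-D3(BJ)/def2-SVP in the gas phase. Against the geometry's own level, going from B3LYP-D3(BJ)/def2-SVP to B3LYP/def2-SVP//B3LYP-D3(BJ)/def2-SVP, in electronic energy in the gas phase, raises the barrier, counted from the separated molecules, by 7.8 kcal/mol. The two sides are separated by a reaction energy of -19.0 kcal/mol in electronic energy between the separate, relaxed molecules of the two sides at B3LYP/def2-SVP//B3LYP-D3(BJ)/def2-SVP in the gas phase.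

Which numbers come with the other basis set? The single points yield a 22.7 kcal/mol barrier in electronic energy above the separated molecules at B3LYP-D3(BJ)/6-31G(d)//B3LYP-D3(BJ)/def2-SVP in the gas phase. In comparison, going from B3LYP-D3(BJ)/def2-SVP to B3LYP-D3(BJ)/6-31G(d)//B3LYP-D3(BJ)/def2-SVP, in electronic energy in the gas phase, moves the barrier, counted from the separated molecules, by 0.5 kcal/mol, which counts as about the same. The accompanying value is a reaction energy of -23.9 kcal/mol in electronic energy between the separate, relaxed molecules of the two sides at B3LYP-D3(BJ)/6-31G(d)//B3LYP-D3(BJ)/def2-SVP in the gas phase.

The remaining level changes both parts of the name. It returns a 25.4 kcal/mol barrier in electronic energy above the separated molecules at M06-2X/6-31G(d)//B3LYP-D3(BJ)/def2-SVP in the gas phase, along with a reaction energy of -30.4 kcal/mol in electronic energy between the separate, relaxed molecules of the two sides at M06-2X/6-31G(d)//B3LYP-D3(BJ)/def2-SVP in the gas phase. Set against the starting level, going from B3LYP-D3(BJ)/def2-SVP to M06-2X/6-31G(d)//B3LYP-D3(BJ)/def2-SVP, in electronic energy in the gas phase, raises the barrier, counted from the separated molecules, by 2.2 kcal/mol.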